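`CC(=O)OC[C@H:2](C(C)C)[C:8](=O)[N:4]=[N+:7]=[N-:9]`

As drawn, C2 carries four different substituents: one hydrogen, an isopropyl group, a methylene group and the carbonyl carbon C8. The methylene carbon stands between C2 and the oxygen of an acetate ester, which places the ester group one atom away from C2. C8 bears the carbonyl oxygen and the azide chain, which runs from N4 through N7 to the terminal N9. Within this chain, N4 is the nitrogen attached to C8, N7 has a formal positive charge and N9 a formal negative charge. The reactant is therefore an acyl azide, with its labelled atoms marked in `CC(=O)OC[C@H:2](C(C)C)[C:8](=O)[N:4]=[N+:7]=[N-:9]`.

The reaction takes place at the junction of C2, C8 and N4. C2-C8 breaks and C2-N4 forms, which moves C2 from the carbonyl carbon to the adjacent nitrogen. In the same step N4-N7 breaks, and N7 and N9 leave as dinitrogen, `[N:7]#[N:9]`, in which N7-N9 is a triple bond. C8-N4 rises to a double bond. C8 keeps its oxygen and now stands between N4 and that oxygen, with a double bond on each side.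

The organic product, `CC(=O)OC[C@H:2](C(C)C)[N:4]=[C:8]=O`, is an isocyanate attached through N4 to C2. The hydrogen, the isopropyl group and the methylene group all remain on C2, and the acetate ester remains on the methylene carbon with its atoms connected as before. At the stereocentre C2, N4 occupies the place held by C8 in the reactant, and the drawn product has the same sense of chirality.

For this reaction's class there is a card, counted over 34 reactions that we computed ourselves; as drawn, each is a Curtius rearrangement, and each has a path that joins its two ends; all of them start from an acyl azide whose carbonyl carbon is bound to a saturated carbon with one hydrogen; the card was counted without this reaction, of which the same holds. The level is ωB97M-V/def2-TZVP//B3LYP-D3(BJ)/def2-SVP in the gas phase, the energies are electronic, and a barrier counts from the minimum at the reactant end of the path. From 25.7 kcal/mol to 29.6 kcal/mol run the middle eight tenths of the card's barriers; their median, 26.5 kcal/mol, is what the card estimates for this reaction. The card's test on itself: each member is left out in turn and given the median of the others; the mean absolute error is 1.1 kcal/mol, and 79% of the estimates lie within two kcal/mol. For this reaction the calculation gives a barrier of 25.9 kcal/mol. Against the card's middle eight tenths this barrier lies inside the span. The estimate missed by 0.6 kcal/mol, too high; that is about as large as the card's mean error of 1.1 kcal/mol. At the saddle point, C2-N4: between 2.19 Å and 2.26 Å in eight of ten of the card's reactions, 2.20 Å in their median, which is the estimate, 2.19 Å in the calculation, 0.01 Å apart; C2-C8: between 1.60 Å and 1.64 Å in eight of ten of the card's reactions, 1.60 Å in their median, which is the estimate, 1.60 Å in the calculation, 0.00 Å apart; N4-N7: between 1.75 Å and 1.81 Å in eight of ten of the card's reactions, 1.79 Å in their median, which is the estimate, 1.80 Å in the calculation, 0.01 Å apart. The saddle point is early, judged by how far the bond changes have come.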